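`CO[C:4]1=[CH:6][CH:9]=[CH:10][CH2:7][S:5](=O)(=O)[CH2:1]1>>CO[C:4](/[CH:6]=[CH:9]\[CH:10]=[CH2:7])=[CH2:1].O=[S:5]=O`

`COC(=O)[C:4]1=[CH:6][CH:9]=[CH:10][CH2:7][S:5](=O)(=O)[CH2:1]1>>COC(=O)[C:4](/[CH:6]=[CH:9]\[CH:10]=[CH2:7])=[CH2:1].O=[S:5]=O`

Each of the two reactions drawn here, read from left to right, is a cheletropic loss of sulfur dioxide from a 2,7-dihydrothiepine 1,1-dioxide to a hexa-1,3,5-triene whose middle double bond is cis along the chain.

The two structures differ at a single position: C4 carries a methoxy group in the methoxy member and a methoxycarbonyl group in the methoxycarbonyl member, and every other atom is drawn alike. The methoxy group is bound to C4 through its oxygen, the methoxycarbonyl group through its carbonyl carbon. Each reactant is a seven-membered ring of six carbons and one sulfur, and the sulfur bears two oxygens. S5 is bonded to the methylene carbons C1 and C7; C4 and C6 share a double bond, as do C9 and C10. In both reactions C7-S5 and C1-S5 break, and no bond forms between atoms that were unbonded. C4-C1, C9-C6 and C7-C10 each rise to a double bond, while C6-C4 and C10-C9 each drop to a single bond. C4 keeps the same three neighbours, so the changed group stands on an atom that neither gains nor loses a bond, next to C1, which loses its bond to sulfur. The products are sulfur dioxide, holding S5 and its two oxygens, and an open chain of six carbons in the order C1, C4, C6, C9, C10, C7, with methylene ends at C1 and C7 and the group on C4.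

One set of geometries, from B3LYP-D3(BJ)/def2-SVP, serves both kinds of energy, and the harmonic frequencies come from there too; every barrier below is computed at B3LYP-D3(BJ)/def2-SVP in the gas phase; two barriers that lie 1.0 kcal/mol or less apart count as too close to call; a barrier means, for both members, the height above the reactant at its lowest located minimum; the free energies are for 298.15 K, each molecule taken as an ideal gas at 1 atm. The methoxy member's barrier stands at 17.4 kcal/mol and the methoxycarbonyl member's at 21.0 kcal/mol in electronic energy, a gap of 3.6 kcal/mol with the methoxy member as the lower. The barriers in free energy are 14.6 kcal/mol for the methoxy member and 17.0 kcal/mol for the methoxycarbonyl member; the gap is 2.4 kcal/mol, and the lower barrier is the methoxy member's. Between electronic energy and free energy the two barriers move by -2.8 kcal/mol (the methoxy member) and -4.0 kcal/mol (the methoxycarbonyl member): the gap (the methoxycarbonyl member's barrier less the methoxy member's) goes from +3.6 kcal/mol to +2.4 kcal/mol and so moves by 1.2 kcal/mol. Over 128 counted pairs, made of 92 reactions of this class, the sizes of the moves have these medians: 4.3 kcal/mol for a barrier, 0.4 kcal/mol for a gap; for eight of ten gaps the move is 0.8 kcal/mol or less; of the 67 pairs with a called gap in electronic energy the order is the same in free energy for 53, the other way round for none and too close to call for 14; this pair is one of those counted. Where a further pair of the class comes in, the gap in free energy is estimated as the gap in electronic energy, plus or minus 0.8 kcal/mol in eight cases of ten; the barriers themselves move at least twice as far: 4.3 kcal/mol in the median against 0.4 kcal/mol; these numbers are on the change of the kind of energy alone, not on how true the harmonic treatment is. The gap of this pair moves by 1.2 kcal/mol, which lies beyond the 0.8 kcal/mol that covers eight cases of ten; the methoxy member has the lower barrier in electronic energy and in free energy alike: the order holds.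

How often such an estimate holds was counted on some computed cases of the class; for further cases it may hold less often.

Outside that comparison, on the same geometries, the more reliable ωB97M-V/def2-TZVP gives electronic barriers of 34.6 kcal/mol for the methoxy member and 37.7 kcal/mol for the methoxycarbonyl member.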